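`N#Cc1cccc([CH2:4][OH:8])c1.COC[N:2]=[CH2:1]`

Two molecules meet in this step. In the alcohol, C4 bears O8, which carries H8. C4 also bears H4 and a benzene ring, and that ring carries a cyano group, with one ring carbon between the two substituents. In the imine, C1 is a methylene end doubly bonded to N2, and N2 carries a methoxymethyl group. The reaction as drawn is `N#Cc1cccc([CH2:4][OH:8])c1.COC[N:2]=[CH2:1]>>N#Cc1cccc([CH:4]=[O:8])c1.COC[NH:2][CH3:1]`.

The step drawn here, read from left to right, is an uncatalysed transfer of two hydrogens from an alcohol to an imine.

H4 passes from C4 to C1, and H8 passes from O8 to N2. Thus H4-C1 and H8-N2 form, while H4-C4 and O8-H8 break. C4-O8 rises to a double bond, giving an aldehyde, and C1-N2 drops to a single bond, leaving C1 as a methyl group on an amine nitrogen.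

The saddle point and the minima on both sides were optimised at B3LYP-D3(BJ)/def2-SVP. The levels B3LYP/def2-SVP, ωB97M-V/def2-TZVP and ωB97X-D/def2-TZVP enter as single points on those geometries. This discussion is confined to this one saddle point and to the levels named. What does each change of level do to the barrier, and how high is that barrier at each level? The setting, unless another is named: electronic energy, B3LYP-D3(BJ)/def2-SVP, the gas phase, with a barrier measured from the separated molecules.

The dispersion term comes up for the geometry's own level: at B3LYP-D3(BJ)/def2-SVP, in electronic energy, the D3(BJ) dispersion term lowers the barrier, counted from the separated molecules, by 8.3 kcal/mol. In electronic energy in the gas phase, the change from B3LYP-D3(BJ)/def2-SVP to ωB97M-V/def2-TZVP//B3LYP-D3(BJ)/def2-SVP raises the barrier, counted from the separated molecules, by 11.8 kcal/mol. Next in order, in electronic energy in the gas phase, the change from B3LYP-D3(BJ)/def2-SVP to ωB97X-D/def2-TZVP//B3LYP-D3(BJ)/def2-SVP raises the barrier, counted from the separated molecules, by 10.1 kcal/mol.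

Those are differences, and the heights themselves remain to be given. On the geometries optimised at B3LYP-D3(BJ)/def2-SVP, the saddle point's and those of the minima on both sides, the barrier in electronic energy above the separated molecules in the gas phase comes to 12.6 kcal/mol at B3LYP-D3(BJ)/def2-SVP, 20.9 kcal/mol at B3LYP/def2-SVP, 24.4 kcal/mol at ωB97M-V/def2-TZVP and 22.7 kcal/mol at ωB97X-D/def2-TZVP.

The same levels can be asked about the two ends of the step, with the alcohol and the imine on one side and the aldehyde and the amine on the other. How far apart do the two sides lie? The calculation assigns the step a -14.5 kcal/mol reaction energy in electronic energy between the separate, relaxed molecules of the two sides at B3LYP-D3(BJ)/def2-SVP in the gas phase. Next comes a -14.6 kcal/mol reaction energy in electronic energy between the separate, relaxed molecules of the two sides at B3LYP/def2-SVP//B3LYP-D3(BJ)/def2-SVP in the gas phase. The third entry in the same order is a -12.0 kcal/mol reaction energy in electronic energy between the separate, relaxed molecules of the two sides at ωB97M-V/def2-TZVP//B3LYP-D3(BJ)/def2-SVP in the gas phase. Last stands a -13.1 kcal/mol reaction energy in electronic energy between the separate, relaxed molecules of the two sides at ωB97X-D/def2-TZVP//B3LYP-D3(BJ)/def2-SVP in the gas phase.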